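Question: what happens to the bonds in the step `COc1ccc([C:7]2=[C:9](C#N)[C@H:6]3O[C@@H:1]2[CH:8]=[CH:3]3)cc1>>COc1ccc([C:7]#[C:9]C#N)cc1.o1[cH:6][cH:3][cH:8][cH:1]1`, how high is its barrier when computed in two ways on one set of geometries, and what is to be allowed for on a next step of its class?

C7 carries a para-methoxyphenyl group and C9 carries a cyano group, and these two carbons are joined by a double bond with no hydrogen on either of them. C7 is also bonded to C1, and C9 to C6. C1 and C6 are the bridgehead carbons of the bicyclic skeleton: each bears one hydrogen, and the ring oxygen bridges them. C1 is further bonded to C8 and C6 to C3, and C8 and C3 are joined by the other double bond of the reactant, with one hydrogen on each. The six-membered carbon ring runs through C1, C7, C9, C6, C3 and C8.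

The step drawn here, read from left to right, is a retro-Diels-Alder loss of an alkyne from a 7-oxanorbornadiene to a furan.

Two bonds break, C6-C9 and C1-C7, and these are the two single bonds that tie the substituted bridge to the bridgehead carbons. No bond forms between atoms that were apart in the reactant; every other change is one of bond order. C7-C9 rises to a triple bond. C6-C3 rises to a double bond, C8-C1 rises to a double bond, and C3-C8 drops to a single bond. The two carbon-oxygen bonds at the ring oxygen stay in place, and the methoxy group, the benzene ring and the cyano group keep their bonds.

Two molecules leave the step: an alkyne with the para-methoxyphenyl group at one end of the new triple bond and the cyano group at the other, and a furan, a five-membered ring of the oxygen and four carbons that each bear one hydrogen.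

Electronic energies in the gas phase, barriers from the reactant at its lowest located minimum; both levels on geometries from B3LYP-D3(BJ)/def2-SVP.

The barrier of this step: 33.5 kcal/mol at B3LYP-D3(BJ)/def2-SVP; 40.2 kcal/mol at ωB97M-V/def2-TZVP; the move, +6.7 kcal/mol.

That move has a median of +5.4 kcal/mol in its class (153 steps computed alike) and runs from +3.9 kcal/mol to +7.1 kcal/mol in eight of ten: this step lies inside that span.

The barrier at B3LYP-D3(BJ)/def2-SVP with the class's median added came within 1.7 kcal/mol of the barrier at ωB97M-V/def2-TZVP in eight of ten or more of these steps: allow for as much on a next step of the class.

This step's own sum, 38.9 kcal/mol, misses its barrier at ωB97M-V/def2-TZVP by 1.3 kcal/mol: within the allowance.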